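`CO[N:5]([CH:8]=[O:6])[C:3](=O)O`

C3-O6 is the bond to make and C3-N5 the bond to break in `CO[N:5]([CH:8]=[O:6])[C:3](=O)O>>CO/[N:5]=[CH:8]/[O:6][C:3](=O)O`. A carbon-oxygen bond forms, a carbon-nitrogen bond breaks, a carbon-nitrogen single bond becomes a double bond and a carbon-oxygen double bond becomes a single bond: this pattern the step shares with the other members of its class, steps that start from one molecule, all from two public data sets, all recomputed alike. Membership goes by the changing bonds and by which of them share an atom, not by what else the molecule bears; the largest member has 10 non-hydrogen atoms.

What does the reactant `CO[N:5]([CH:8]=[O:6])[C:3](=O)O` carry at its reacting atoms? N5 is a nitrogen with three substituents: a methoxy group, the formyl carbon C8 and the carboxyl carbon C3. C8 bears one hydrogen and its double bond to O6. C3 bears a carbonyl oxygen and a hydroxyl group besides its bond to N5. The molecule is an open chain as drawn, with two carbonyl groups on one nitrogen.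

How are the two atoms of the new bond linked at the start? C3 and O6 are joined through N5 and C8, and at the saddle point the reacting atoms C3, N5, C8 and O6 form a ring of four atoms.

What is new in the product `CO/[N:5]=[CH:8]/[O:6][C:3](=O)O`? C8-N5 rises to a double bond and C8-O6 drops to a single bond. N5 now bears the methoxy group and C8 alone. O6 now bridges C8 and C3, and the unit at C3 is a monoester of carbonic acid.

Both barriers are electronic energies in the gas phase, counted from the minimum at the reactant end of the path, on geometries from B3LYP-D3(BJ)/def2-SVP.

46.0 kcal/mol at M06-2X/def2-TZVP, 43.9 kcal/mol at ωB97M-V/def2-TZVP: this step's barrier moves by -2.1 kcal/mol between the two. Over 122 steps of the class, computed alike, that change has a median of -2.3 kcal/mol; its middle eight tenths run from -3.6 kcal/mol to -1.6 kcal/mol: this step lies inside that span. What carries over to a next step computed alike is the barrier at M06-2X/def2-TZVP plus the class's median, with an allowance of 1.3 kcal/mol, as an estimate of the barrier at ωB97M-V/def2-TZVP: eight of ten or more of the counted steps lay inside. On this step itself the barrier at M06-2X/def2-TZVP lies 2.1 kcal/mol from the one at ωB97M-V/def2-TZVP; the median added brings it to 43.7 kcal/mol, 0.2 kcal/mol away: within the allowance. This step is itself among the 122 steps counted.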